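Look at the drawing and find which groups sit on or next to the reacting atoms: `CN(C)[C@H]1[C@H](C=O)[C@@H:6]2[C:3](=O)[O:5][C@H:4]1[CH:1]=[CH:8]2>>O=[C:3]=[O:5].CN(C)[C@H]1[C@H](C=O)[CH:6]=[CH:8][CH:1]=[CH:4]1`. The step drawn here, read from left to right, is a retro-Diels-Alder loss of carbon dioxide from the bicyclic adduct of a 2-pyrone and an alkene. What do you have on the left? The reactant is `CN(C)[C@H]1[C@H](C=O)[C@H:6]2[CH:8]=[CH:1][C@@H:4]1[O:5][C:3]2=O`, and you can read two bridgehead carbons in it, C4 and C6, linked by three bridges of two atoms each. One bridge is a ring ester: its carbonyl carbon C3 is bonded to C6, and its ring oxygen O5 is bonded to C4. The second bridge holds the double bond between C1 and C8. The third bridge is a pair of saturated carbons: the one next to C6 carries a formyl group, and the one next to C4 carries a dimethylamino group. What do you find on the right? You find two molecules. One is `O=[C:3]=[O:5]`, carbon dioxide, built from C3, O5 and the carbonyl oxygen. The other is `CN(C)[C@@H]1[CH:4]=[CH:1][CH:8]=[CH:6][C@H]1C=O`, a six-membered carbon ring with two double bonds. Which bonds are gone? C6-C3 breaks, and C4-O5 breaks. Are any new bonds drawn between atoms that were apart? None are. Now look at the bonds that remain. O5-C3 rises to a double bond. In the ring, C6-C8 rises to a double bond, C1-C4 rises to a double bond, and C8-C1 drops to a single bond. The class is one in which one molecule becomes two; the level is B3LYP-D3(BJ)/def2-SVP in the gas phase, for geometries and harmonic frequencies too; for both reaction energies the reactant side's energy is taken off the product side's: a difference between the separate, relaxed molecules of the two sides; 298.15 K, every species an ideal gas at 1 atm. A correction of -15.4 kcal/mol leads from this step's reaction energy of -5.5 kcal/mol in electronic energy to -20.9 kcal/mol in free energy. -13.2 kcal/mol is the entropy term by itself: splitting one molecule into two trades vibration for translation and rotation; the rest of the correction, -2.2 kcal/mol, is zero-point energy and thermal enthalpy. Over 8,144 computed steps of every class in which one molecule becomes two (up to 24 non-hydrogen atoms), around a median of -15.1 kcal/mol, four in five of the corrections lie from -17.1 kcal/mol to -13.3 kcal/mol; for a step whose class is not counted, that gives: electronic reaction energy less 15.1 kcal/mol, margin 2.0 kcal/mol. That margin comes from the steps counted, most of which lose a small molecule, and does not hold for every class: many steps that split a molecule take off about 18 kcal/mol. Counting this class alone, 384 steps give a median correction of -15.2 kcal/mol, four in five between -15.6 kcal/mol and -14.8 kcal/mol; this step's own correction lies inside that range. Knowing the class sharpens the estimate: take 15.2 kcal/mol off the electronic reaction energy of a further step to reach the one in free energy, margin 0.4 kcal/mol (how far that range reaches from its median); neither margin says how accurate a reaction energy is at this level: each measures the spread of the correction. The coarser rule, worked on this step, gives -20.6 kcal/mol where the calculation has -20.9 kcal/mol: 0.3 kcal/mol apart, inside the coarser rule's margin of 2.0 kcal/mol. By the class's rule the estimate is -5.5 kcal/mol less 15.2 kcal/mol, or -20.7 kcal/mol: a gap of 0.2 kcal/mol to the computed -20.9 kcal/mol, inside that rule's margin of 0.4 kcal/mol; of the two the class's rule lands nearer.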